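The dipole `CC[N+:8](=[CH2:9])[O-:5]` carries an ethyl group on its middle atom N8, which bears the positive formal charge. On one side of N8 stands O5, with the negative formal charge; on the other stands C9, a methylene end with two hydrogens. Its partner `C/[CH:3]=[CH:6]/C1OCCO1` is a trans alkene with a methyl group on C3 and a dioxolane ring on C6, and each of these carbons also bears one hydrogen.

Two bonds must form, one from C9 and one from O5, and the alkene offers two carbons to receive them. One orientation puts the methyl-bearing carbon at oxygen: `CC[N+:8](=[CH2:9])[O-:5].C/[CH:3]=[CH:6]/C1OCCO1>>CC[N:8]1[CH2:9][C@H:6](C2OCCO2)[C@@H:3](C)[O:5]1`. There C9-C6 and O5-C3 form. The other orientation puts the methyl-bearing carbon at carbon: `CC[N+:8](=[CH2:9])[O-:5].C/[CH:3]=[CH:6]/C1OCCO1>>CC[N:8]1[CH2:9][C@@H:3](C)[C@H:6](C2OCCO2)[O:5]1`. There C9-C3 and O5-C6 form. In both orientations C9-N8 drops to a single bond, and so does C3-C6. Each orientation can be approached in an endo or an exo sense, with the methyl group as the reference, which gives four named paths. In all four the reacting atoms form a ring of five atoms at the transition state. As drawn, the exo and endo paths with the methyl-bearing carbon at oxygen end at `CCN1C[C@H](C2OCCO2)[C@@H](C)O1` and `CCN1C[C@@H](C2OCCO2)[C@H](C)O1`, and both paths with the methyl-bearing carbon at carbon end at `CCN1C[C@@H](C)[C@H](C2OCCO2)O1`. The products drawn with the methyl-bearing carbon at oxygen are mirror images, and each path gives both enantiomers of its product.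

From these structures the forecaster reasoned that the room around the two ends of the dipole would decide the orientation. The forecaster pictured O5 as the slim end and C9 as the tighter end beside N8 and its ethyl group. It reasoned that the carbon with the dioxolane ring should meet O5 and the methyl-bearing carbon should meet C9. The forecaster argued that the acetal-bearing carbon C6 would also suit the oxygen end through a mild inductive pull. The forecaster expected that the paths with the methyl-bearing carbon at carbon would have the lower barriers. It judged that contact between the alkene's groups and the ethyl group would be repulsive in an endo approach. The forecaster expected that exo would lie below endo within each orientation, by a smaller margin than the split between the orientations.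

Here the level is ωB97M-V/def2-TZVP//B3LYP-D3(BJ)/def2-SVP in the gas phase, energies are told in electronic energy and a barrier is measured from the separated molecules, save where something else is named. The blind forecast that the barriers would rise in the order the exo methyl-bearing carbon at carbon path, the endo methyl-bearing carbon at carbon path, the exo methyl-bearing carbon at oxygen path and the endo methyl-bearing carbon at oxygen path does not hold: in rising order of the barrier in electronic energy above the separated molecules at ωB97M-V/def2-TZVP//B3LYP-D3(BJ)/def2-SVP in the gas phase: the exo methyl-bearing carbon at oxygen path, 8.7 kcal/mol; the endo methyl-bearing carbon at oxygen path, 11.9 kcal/mol, and the endo methyl-bearing carbon at carbon path, 12.0 kcal/mol, and the exo methyl-bearing carbon at carbon path, 12.5 kcal/mol, about the same.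

The saddle points can now be followed path by path. The bond orders are of Wiberg's kind, in the IAO basis, at B3LYP-D3(BJ)/def2-SVP. The transition state is early in all four paths. Along the exo methyl-bearing carbon at oxygen path the new bonds are C9-C6 and O5-C3. C9-C6 has covered 40% of the way to its product bond order at the transition state of the exo methyl-bearing carbon at oxygen path, and O5-C3 has covered 35% of the way to its product bond order. The endo methyl-bearing carbon at oxygen path forms the same two bonds. C9-C6 has covered 38% of the way to its product bond order at the transition state of the endo methyl-bearing carbon at oxygen path, and O5-C3 has covered 36% of the way to its product bond order. The other orientation forms C9-C3 and O5-C6, beginning with its endo approach. C9-C3 has covered 44% of the way to its product bond order at the transition state of the endo methyl-bearing carbon at carbon path, and O5-C6 has covered 35% of the way to its product bond order. The exo approach to the same pair of bonds is next. C9-C3 has covered 43% of the way to its product bond order at the transition state of the exo methyl-bearing carbon at carbon path, and O5-C6 has covered 36% of the way to its product bond order.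

Within the oxygen orientation the two barriers can now be set side by side. The barrier in electronic energy above the separated molecules at ωB97M-V/def2-TZVP//B3LYP-D3(BJ)/def2-SVP in the gas phase of the endo methyl-bearing carbon at oxygen path lies 3.2 kcal/mol above that of the exo methyl-bearing carbon at oxygen path. The exo methyl-bearing carbon at oxygen path is favoured over the endo methyl-bearing carbon at oxygen path, of the paths computed. Across the orientations, the barrier in electronic energy above the separated molecules at ωB97M-V/def2-TZVP//B3LYP-D3(BJ)/def2-SVP in the gas phase of the exo methyl-bearing carbon at oxygen path lies 3.3 kcal/mol below that of the endo methyl-bearing carbon at carbon path. The barrier in electronic energy above the separated molecules at ωB97M-V/def2-TZVP//B3LYP-D3(BJ)/def2-SVP in the gas phase of the exo methyl-bearing carbon at carbon path lies 3.8 kcal/mol above that of the exo methyl-bearing carbon at oxygen path. The series as a whole spans a range of 3.8 kcal/mol between the lowest and the highest value of the barrier in electronic energy above the separated molecules at ωB97M-V/def2-TZVP//B3LYP-D3(BJ)/def2-SVP in the gas phase in the series.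

What do the four saddle points look like side by side? On average the two forming bonds stand at 38% of their change in bond order at the transition state of the exo methyl-bearing carbon at oxygen path, and on average the two forming bonds stand at 37% of their change in bond order at the transition state of the endo methyl-bearing carbon at oxygen path. On average the two forming bonds stand at 40% of their change in bond order at the transition state of the endo methyl-bearing carbon at carbon path, and on average the two forming bonds stand at 39% of their change in bond order at the transition state of the exo methyl-bearing carbon at carbon path. On the balance between the two new bonds, at the transition state of the exo methyl-bearing carbon at oxygen path, C9-C6 and O5-C3 are about equally far along, and the calculation adds a synchronicity of 0.94 at the transition state of the exo methyl-bearing carbon at oxygen path. C9-C6 and O5-C3 are about equally far along at the transition state of the endo methyl-bearing carbon at oxygen path, beside a synchronicity of 0.97 at the transition state of the endo methyl-bearing carbon at oxygen path. The carbon orientation shows a synchronicity of 0.89 at the transition state of the endo methyl-bearing carbon at carbon path and a synchronicity of 0.91 at the transition state of the exo methyl-bearing carbon at carbon path.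

Now the reaction energies. In rising order of the reaction energy in electronic energy between the separate, relaxed molecules of the two sides at ωB97M-V/def2-TZVP//B3LYP-D3(BJ)/def2-SVP in the gas phase: the endo methyl-bearing carbon at oxygen path, -37.4 kcal/mol, and the exo methyl-bearing carbon at oxygen path, -37.4 kcal/mol, and the endo methyl-bearing carbon at carbon path, -36.7 kcal/mol, and the exo methyl-bearing carbon at carbon path, -36.7 kcal/mol, about the same.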